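`CC(=O)OC[C@:3]1(C(F)(F)F)[CH2:5][C:2](=O)[O:4]1>>CC(=O)OC[C:3](C(F)(F)F)=[O:4].O=[C:2]=[CH2:5]`

`CC(=O)c1ccc([C@@:3]2(C(F)(F)F)[CH2:5][C:2](=O)[O:4]2)cc1>>CC(=O)c1ccc([C:3](C(F)(F)F)=[O:4])cc1.O=[C:2]=[CH2:5]`

As drawn, from left to right, either reaction is a [2+2] cycloreversion of a beta-lactone to a ketene and a carbonyl compound.

The acetoxymethyl member and the 4-acetylphenyl member differ in one group, the one on C3. Each reactant is a four-membered ring of three carbon atoms and one oxygen atom. In that ring, C2 is the carbonyl carbon, C5 is a methylene carbon joining C2 to C3, and O4 is the ring oxygen joining C2 to C3 from the other side. C3 carries the trifluoromethyl group in both members, beside the group that varies. In the acetoxymethyl member, that group is a methylene carbon bearing an acetoxy group. In the 4-acetylphenyl member, it is a benzene ring bound to C3 through one ring carbon, with an acetyl group para to C3. The changed group therefore stands directly on a reacting atom, one that loses a bond. In both reactions, C5-C3 and O4-C2 break, and no bond forms between atoms that are apart in the reactant. C5-C2 rises to a double bond, and C3-O4 rises to a double bond. C2 and C5 leave as ketene, the same product for both members. C3 and O4 become the carbonyl group of a ketone that keeps the trifluoromethyl group and the varied group. In the acetoxymethyl member this ketone also holds an ester group, and in the 4-acetylphenyl member it also holds the acetyl carbonyl on the benzene ring.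

The numbers compared are electronic energies in the gas phase; the geometries come from B3LYP-D3(BJ)/def2-SVP for both levels; for either member a barrier is the height above the reactant at its lowest located minimum; no lower barrier is named where the two lie within 1.0 kcal/mol. For the acetoxymethyl member the barrier at M06-2X/def2-TZVP is 54.0 kcal/mol, for the 4-acetylphenyl member it is 57.9 kcal/mol; the gap is 3.9 kcal/mol, and the lower barrier is the acetoxymethyl member's. At ωB97M-V/def2-TZVP one finds a barrier of 54.3 kcal/mol for the acetoxymethyl member and of 58.6 kcal/mol for the 4-acetylphenyl member: the two lie 4.3 kcal/mol apart, and the acetoxymethyl member has the lower barrier. The barriers move by +0.3 kcal/mol for the acetoxymethyl member and by +0.7 kcal/mol for the 4-acetylphenyl member between M06-2X/def2-TZVP and ωB97M-V/def2-TZVP; the 4-acetylphenyl member's barrier less the acetoxymethyl member's makes a gap of +3.9 kcal/mol before the change and of +4.3 kcal/mol after, a move of 0.4 kcal/mol. Taking the counted pairs of the class together, 170 pairs of 138 reactions, 0.6 kcal/mol is the median size of a barrier's move and 0.5 kcal/mol that of a gap's; eight of ten gaps move by 0.9 kcal/mol or less; the order that is called at M06-2X/def2-TZVP, in 134 pairs, stands at ωB97M-V/def2-TZVP in 115, is turned round in none and is too close to call in 19; the count holds this pair too. When a further pair of the class is taken up, the estimate of the gap at ωB97M-V/def2-TZVP is the gap at M06-2X/def2-TZVP, to within 0.9 kcal/mol in eight cases of ten; the barriers themselves move somewhat further: 0.6 kcal/mol in the median against 0.5 kcal/mol, less than twice as far; these numbers are on the change of level alone, not on how true either level is. The gap of this pair moves by 0.4 kcal/mol, which lies within the 0.9 kcal/mol of eight in ten; the pair's order holds: the acetoxymethyl member has the lower barrier at M06-2X/def2-TZVP and at ωB97M-V/def2-TZVP.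

How often such an estimate holds was counted on some computed cases of the class; for further cases it may hold less often.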